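Rings first. In `c1(NCC2CC2)nccc(-c2c[c:5]([C:2](=[O:7])[NH:6][c:4]3cn(nc3C(N)=O)C)[cH:3]cc2)c1`, case A, a pyrazole with a methyl on one ring nitrogen carries a primary carboxamide on one carbon and the amide nitrogen N6 on the neighbouring carbon, C4. N6 joins the carbonyl carbon C2, and C2 joins C5 of a benzene ring. That benzene holds a pyridine meta to C5, and the pyridine bears a cyclopropylmethylamino group beside its ring nitrogen. In `c1(Cn2[c:10]([NH:12][C:13](=[O:9])[c:11]3ccccc3)c(C#N)nc2)ccccc1Cl`, case B, the ring on N12 is an imidazole, and C13 links N12 to an unsubstituted phenyl ring at C11. The imidazole also carries a nitrile and an ortho-chlorobenzyl group on a ring nitrogen.

Structures and energies were computed with the neural network potential OrbMol v2. The bond to watch is C2-N6 in case A and C13-N12 in case B. Each shows a rotation about the carbon-nitrogen bond of an N-aryl amide. Around each axis, the nitrogen holds one hydrogen and one carbon of an aromatic ring with two ring nitrogens, and the carbonyl carbon holds an oxygen and a benzene ring. The flanks of the nitrogen-side ring are where they part: C4 sits between a ring carbon bearing a hydrogen and the carbon bearing the carboxamide, while C10 sits between the ring nitrogen bearing the chlorobenzyl group and the carbon bearing the nitrile. These molecules differ in more than the groups beside the axis.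

Case A first. The side of O7 of case A is held by C4 in the first minimum and by H6 in the second minimum. The dihedral angle O7-C2-N6-H6 of case A goes from about 175° in the first minimum to 67° at the transition state and to about 15° in the second minimum, and the torsion angle O7-C2-N6-C4 of case A goes from about 0° in the first minimum to -62° in the transition state and to about -165° in the second minimum. At the saddle point both groups on N6 of case A lean toward O7, one on each face of the carbonyl plane. C2-N6 of case A reads 1.44 Å in the transition structure, against 1.36 Å in the first minimum and 1.37 Å in the second minimum. The angle sum at N6 of case A goes from 360° in the first minimum to about 340° at the saddle point and to 360° in the second minimum. C2-O7 of case A is 1.22 Å in the first minimum, 1.20 Å in the transition structure and 1.21 Å in the second minimum. C4-N6 of case A turns as well on the way, and a turn about C2-C5 of case A comes with the motion. The tilt about C2-C5, counted from flat, of case A is about 15° in the first minimum, about 5° in the transition state and about 40° in the second minimum.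

Over to the second drawing. In the first minimum C10 of case B stands on the side of O9, and in the second minimum H12 does. C13-N12 of case B is 1.38 Å in the first minimum, 1.46 Å at the saddle and 1.39 Å in the second minimum. The group joined through C13-C11 of case B turns as well.

Now the energies. Numbers mean gas-phase electronic energy, counted from the first minimum. The calculation gives a climb of 18.9 kcal/mol to the saddle point for case A and a barrier of 13.7 kcal/mol for case B. One starting conformer of each molecule was followed. Counted from the start, the final form of case A is 5.5 kcal/mol higher. That leaves 13.4 kcal/mol for the reverse step of case A. The potential imitates ωB97M-V in def2-TZVPD. Counted from the start, the final form of case B is 2.1 kcal/mol higher. One saddle point was found per molecule, and others may exist. Now the two climbs side by side. Case A has the higher barrier, 5.2 kcal/mol above that of case B.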